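Look at the starting molecule `N/N=[C:5](/N)[O:6]/[C:9](N)=[N:7]/N` and read off what sits around the reacting atoms. C5 carries an amino group and a hydrazono group, and it is tied through O6 to C9. C9 has an amino group of its own and a double bond to N7, and N7 bears a further amino group. Now look at the product `N/N=[C:5](/N)[N:7](N)[C:9](N)=[O:6]`. There C5 is attached to N7, and O6 has become the oxygen of a carbonyl group at C9. What has to happen, then? C5-N7 forms. C5-O6 breaks. C9-O6 rises to a double bond. C9-N7 drops to a single bond. The migrating carbon moves from oxygen to nitrogen across C9, so the reacting atoms C5, O6, C9 and N7 make up a ring of four atoms at the transition state.

What would you say with nothing but these drawings? A forecaster who saw no computed number reasoned that N7 is a nucleophilic nitrogen, enriched by its amino group. It reasoned that C5 is electrophilic, though damped by donation from its two nitrogen groups. The forecaster therefore expected the nitrogen to attack while the oxygen still clings, so that the new bond would run ahead of the cleavage. The forecaster argued that so small a ring could not hold a true tetrahedral intermediate, so the path should pass over a single saddle. The ring and the loss of conjugation at the hydrazono group were expected to cost energy, and the forecaster thought that the amino groups and the developing carbonyl would give some of it back. The saddle itself was expected to lie midway between the two ends.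

Now walk along the computed path with me. Two conventions come with us: what follows is electronic energy at B3LYP-D3(BJ)/def2-SVP in the gas phase wherever nothing else is named, with each barrier counted from the minimum at the reactant end of the path, and the bond orders are of Wiberg's kind, in the IAO basis and the charges are IAO charges.

Where do the atoms stand at the reactant end of the active stretch? Keep your eye on the gap between C5 and N7 and on the link from C5 to O6: 1% into the stretch of the path in which the bonds change, the electronic energy at B3LYP-D3(BJ)/def2-SVP in the gas phase stands at 8.8 kcal/mol above the minimum at the reactant end of the path; C5-N7 is 2.49 Å long (bond order 0.02), C5-O6 is 1.44 Å long (0.84).

Next, ask how high the top of the path is. The saddle point brings a barrier in electronic energy above the minimum at the reactant end of the path at B3LYP-D3(BJ)/def2-SVP in the gas phase that comes to 31.6 kcal/mol. A single-point energy on the same geometry yields a barrier in electronic energy above the minimum at the reactant end of the path at ωB97M-V/def2-TZVP//B3LYP-D3(BJ)/def2-SVP in the gas phase that comes to 36.9 kcal/mol. On the height, the blind forecast of 35.0 kcal/mol for the barrier in electronic energy above the minimum at the reactant end of the path at B3LYP-D3(BJ)/def2-SVP in the gas phase came out 3.4 kcal/mol too high.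

And where on the path does that top sit? The blind forecast that the transition state would be central holds: judged by how far the bond changes have come, the transition state is central.

Now go past the saddle and look at the same two contacts of C5 again: 74% into the stretch of the path in which the bonds change, the electronic energy at B3LYP-D3(BJ)/def2-SVP in the gas phase stands at 24.9 kcal/mol above the minimum at the reactant end of the path; C5-N7 is 1.87 Å long (bond order 0.54), C5-O6 is 2.38 Å long (0.07).

Does anything interrupt the journey between the two ends? As to the form of the path, the blind forecast that the path would run in one stage holds: along the path the bonds change in one stage.

That leaves the question of which of the two bonds at C5 moves and when. Concerning the sequence, the forecast that C5-N7 would change before C5-O6 along the path does not hold: along the path C5-N7 lags behind C5-O6.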